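`CS[C:5](=[S:3])[O:6][C:7]1([CH3:2])CCCC1`

The bond to be made is H2-S3 and the bonds to be broken are H2-C2 and C7-O6 in the reaction `CS[C:5](=[S:3])[O:6][C:7]1([CH3:2])CCCC1>>CS[C:5]([SH:3])=[O:6].C1CC[C:7](=[CH2:2])C1`. As drawn, from left to right, this step is a Chugaev elimination.

The reactant, `CS[C:5](=[S:3])[O:6][C:7]1([CH3:2])CCCC1`, is a single molecule built around C5, a carbon that carries three heteroatoms: S3 by a double bond, O6 by a single bond, and the sulfur of the methylsulfanyl group by a single bond. O6 links C5 to C7, a member of the five-membered carbon ring. C7 bears no hydrogen: its four neighbours are O6, C2 and two ring methylene carbons. C2 is a methyl carbon, and H2 is one of its three hydrogens. The hydrogen that changes partner therefore stands on a carbon next to the oxygen-bearing carbon, and its new partner is S3, the doubly bonded sulfur on C5. Read along the chain of reacting atoms, the order is H2, C2, C7, O6, C5, S3. At the saddle point these reacting atoms form a ring of six atoms, closed by H2 between C2 and S3.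

The step gives two molecules. In `[CH2:2]=[C:7]1CCCC1` the five-membered ring stays whole, C2-C7 rises to a double bond, and C7 now bears a methylene group outside the ring, with C2 keeping two hydrogens. In `CS[C:5](=[O:6])[SH:3]` O6-C5 rises to a double bond and C5-S3 drops to a single bond, leaving a carbonyl group at C5, which keeps its methylsulfanyl group, while S3 now bears the former H2.

Electronic energies in the gas phase, barriers from the reactant at its lowest located minimum; both levels on geometries from B3LYP-D3(BJ)/def2-SVP. -0.4 kcal/mol: by so much this step's barrier moves from B3LYP/def2-SVP, 29.1 kcal/mol, to B3LYP-D3(BJ)/def2-SVP, 28.7 kcal/mol. Over 94 steps of the class, computed alike, that change has a median of -0.5 kcal/mol; its middle eight tenths run from -1.6 kcal/mol to +0.8 kcal/mol: this step lies inside that span. The class's median move, -0.5 kcal/mol, is small: what counts on a next step of this class computed alike is the allowance: the barrier at B3LYP/def2-SVP with the median added came within 1.3 kcal/mol of the barrier at B3LYP-D3(BJ)/def2-SVP in eight of ten or more of these steps. On this step itself 29.1 kcal/mol with the median added gives 28.6 kcal/mol, 0.1 kcal/mol from the 28.7 kcal/mol at B3LYP-D3(BJ)/def2-SVP: within that allowance; with nothing added the two barriers lie 0.4 kcal/mol apart; this step is one of the 94 steps counted.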